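The first thought on seeing `CC(C)/[CH:9]=[S+:8]/[O-:2].C[C:7](C)=[CH:5]C(F)(F)F>>CC(C)[C@H:9]1[S:8][O:2][C@H:5](C(F)(F)F)[C:7]1(C)C` would go to the three atoms O2, S8 and C9 of the sulfine. As drawn, from left to right, this step is a 1,3-dipolar cycloaddition of a sulfine (a thiocarbonyl oxide) to an alkene. Partner A is `CC(C)/[CH:9]=[S+:8]/[O-:2]`, which bears O2, S8 and C9, and partner B is `C[C:7](C)=[CH:5]C(F)(F)F`, which bears C5 and C7. S8 stands in the middle of this unit, and C9 and O2 are its two ends. The drawn sulfine has a formal positive charge on S8 and a formal negative charge on O2. C9 carries an isopropyl group and a hydrogen. The alkene has its double bond between C7 and C5. C7 carries two methyl groups, and C5 carries the trifluoromethyl group and a hydrogen. Two bonds form, C9-C7 and O2-C5, and the product `CC(C)[C@H:9]1[S:8][O:2][C@H:5](C(F)(F)F)[C:7]1(C)C` is a five-membered ring of C9, S8, O2, C5 and C7. C9-S8 drops to a single bond, and C7-C5 drops to a single bond.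

The forecaster reasoned that the trifluoromethyl group on C5 would draw density out of the double bond and make C7 the more electrophilic end. It reasoned that C9 would be the more nucleophilic end of the dipole. The forecaster expected the two methyl groups on C7 and the isopropyl group on C9 to push the C9-C7 distance outward and to raise the barrier. The forecaster argued that O2-C5 could be shorter because it would join small atoms at a carbon with a hydrogen. The forecaster judged that a sulfine would be a modest dipole and that this alkene would be a sluggish partner. The forecaster pictured both bonds as partly formed at the transition state. The forecaster concluded that the transition state would be central.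

The questions are how long the two new contacts are at the saddle point, how high the barrier lies and how far the bonds have come there. The calculation locates a saddle point with a single imaginary frequency of 439i cm-1. The path runs in one stage. For the carbon-carbon contact, the optimised structure has a C9-C7 distance of 2.21 Å at the transition state. The forecast of 2.30 Å for C9-C7 is 0.09 Å longer than the calculated value and counts as a hit. The oxygen end of the dipole shows an O2-C5 distance of 2.08 Å. The forecast of 2.05 Å for O2-C5 is 0.03 Å shorter than the calculated value and counts as a hit. In the motion along the imaginary mode, C9-C7 makes up 58% of the stretching of the two forming bonds in the imaginary mode, and O2-C5 makes up 42% of the stretching of the two forming bonds in the imaginary mode. The closed ring has a C9-C7 distance of 1.56 Å at the product end of the path and an O2-C5 distance of 1.40 Å.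

The frontier orbitals of the separate molecules are the next thing to read. Partner A has the HOMO of partner A at -6.7 eV at B3LYP-D3(BJ)/def2-SVP and the LUMO of partner A at -1.9 eV at B3LYP-D3(BJ)/def2-SVP. Partner B has the HOMO of partner B at -7.5 eV at B3LYP-D3(BJ)/def2-SVP and the LUMO of partner B at -0.6 eV at B3LYP-D3(BJ)/def2-SVP. Of the two pairings, the gap from the HOMO of partner B to the LUMO of partner A at B3LYP-D3(BJ)/def2-SVP, 5.5 eV, is smaller than the gap from the HOMO of partner A to the LUMO of partner B at B3LYP-D3(BJ)/def2-SVP, 6.1 eV.

Now the energies. Unless something else is named, an energy here is an enthalpy at ωB97M-V/def2-TZVP on geometries from B3LYP-D3(BJ)/def2-SVP in the gas phase, and a barrier is counted from the separated molecules. Deforming both partners into their shapes at the saddle point takes energy, and the electronic distortion energy of partner A at B3LYP-D3(BJ)/def2-SVP in the gas phase, 14.8 kcal/mol, is larger than that of partner B, 12.9 kcal/mol. The 14.8 kcal/mol of electronic energy to distort partner A, the 12.9 kcal/mol of electronic energy to distort partner B and the electronic interaction energy of -17.0 kcal/mol between them add up to the barrier of 10.7 kcal/mol in electronic energy above the separated molecules at B3LYP-D3(BJ)/def2-SVP in the gas phase. The surrounding medium enters through continuum models. Going from the gas phase to the SMD (solvation model based on density) continuum model of toluene at B3LYP-D3(BJ)/def2-SVP, in electronic energy, raises the barrier, counted from the separated molecules, by 2.2 kcal/mol. Going from the gas phase to the SMD (solvation model based on density) continuum model of acetonitrile at B3LYP-D3(BJ)/def2-SVP, in electronic energy, raises the barrier, counted from the separated molecules, by 2.5 kcal/mol. Next comes the height of the barrier in enthalpy across five methods. On the geometries optimised at B3LYP-D3(BJ)/def2-SVP, the saddle point's and those of the minima on both sides, the barrier in enthalpy above the separated molecules in the gas phase comes to 11.5 kcal/mol at B3LYP-D3(BJ)/def2-SVP, 14.3 kcal/mol at M06-2X/6-31G(d), 20.7 kcal/mol at ωB97X-D/6-311+G(d,p), 27.7 kcal/mol at ωB97X-D/def2-TZVP and 24.3 kcal/mol at ωB97M-V/def2-TZVP. The blind forecast of 22.5 kcal/mol for the barrier in enthalpy above the separated molecules at ωB97M-V/def2-TZVP//B3LYP-D3(BJ)/def2-SVP in the gas phase lies 1.8 kcal/mol under the calculated value and counts as a hit. For the whole step, the calculation gives a -27.0 kcal/mol reaction energy in enthalpy between the separate, relaxed molecules of the two sides at ωB97M-V/def2-TZVP//B3LYP-D3(BJ)/def2-SVP in the gas phase.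

The remaining question is how far the bonds have come. The bond orders are of Wiberg's kind, in the IAO basis and the charges are IAO charges, at B3LYP-D3(BJ)/def2-SVP. The new pair stands at C9-C7 with a bond order of 0.39 at the transition state and O2-C5 with a bond order of 0.36. Among the bonds of the starting framework, the saddle point has C9-S8 with a bond order of 1.29, C7-C5 with a bond order of 1.42 and S8-O2 with a bond order of 1.13. C9-C7 stands at 41% of its change in bond order, and O2-C5 stands at 36% of its change in bond order. The two forming bonds have made 39% of their change in bond order on average, and the saddle point has a synchronicity of 0.94 at the transition state. Concerning the look of the saddle point, the blind forecast that the transition state would be central does not hold: the transition state is early.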